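How high is the barrier when these two molecules meet, and what does the transition state look like?

Begin with what the forecaster could see, and what it could not. It had the two structures, the bonds that change, the level, the medium and the question. It could see no energy, no length at the transition state and no bond order. Now look at what it looked at. The reaction as drawn is `C[Si](C)(C)[CH:7]=[N+:5]=[N-:2].CC(=O)[C:3]#[CH:6]>>CC(=O)[C:3]1=[CH:6][C@H:7]([Si](C)(C)C)[N:5]=[N:2]1`. The step drawn here, read from left to right, is a 1,3-dipolar cycloaddition of a diazo compound to an alkyne. Partner A is `C[Si](C)(C)[CH:7]=[N+:5]=[N-:2]`, which bears N2, N5 and C7, and partner B is `[CH:6]#[C:3]C(C)=O`, which bears C3 and C6.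

Read the drawing atom by atom. In partner A, C7 carries a hydrogen and the trimethylsilyl group and is joined to N5, and N5 is joined to the terminal N2. In partner B, C6 is the terminal alkyne carbon with its hydrogen, and C3 carries the acetyl group. Two bonds form in the same step: C7-C6 and N2-C3. The product drawing shows a ring of five atoms, with C7, N5, N2, C3 and C6 in it. C7-N5 drops to a single bond, and the triple bond C6-C3 becomes a double bond. The acetyl group stays on C3, and the trimethylsilyl group stays on C7.

From these structures the forecaster reasoned that C7 was the nucleophilic end of the dipole. It reasoned that the acetyl group placed positive character on C6. The forecaster expected C7-C6 to be considerably more developed than N2-C3 at the transition state. Each forming bond should have a distance of its own, with N2-C3 noticeably longer than C7-C6. The forecaster reasoned that a bimolecular step would add a free-energy penalty from lost translational and rotational entropy. It concluded that this penalty and an electronic barrier would combine into the free energy of activation. The forecaster inferred an early transition state because the bonds would still be long and the alkyne only partly bent.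

Now the calculation, and start with the carbon end of the new ring. The optimised structure has C7-C6 at 2.07 Å at the transition state; the forecast of 2.20 Å for C7-C6 came out 0.13 Å too long, which counts as a hit. The nitrogen end of the ring comes in with N2-C3 at 2.55 Å. The forecast of 2.65 Å for N2-C3 came out 0.10 Å too long, which counts as a hit. The closed ring, for comparison, has C7-C6 at 1.46 Å at the product end of the path and N2-C3 at 1.40 Å.

How far have the bonds come by then? Charges are IAO charges and bond orders are Wiberg bond orders in the IAO basis, at B3LYP-D3(BJ)/def2-SVP. The forming bonds show a C7-C6 bond order of 0.41 at the transition state and an N2-C3 bond order of 0.18. The bonds already present in the partners carry a C7-N5 bond order of 1.30, a C6-C3 bond order of 2.44 and an N5-N2 bond order of 2.32. C7-C6 has covered 36% of the way to its product bond order, and N2-C3 has covered 15% of the way to its product bond order. On average the two forming bonds stand at 25% of their change in bond order, and the calculation assigns a synchronicity of 0.59 at the transition state. The blind forecast that the transition state would be early holds: this is an early transition state.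

Next, the motion across the top of the path. The transition state has a single imaginary frequency of 415i cm-1. Of the stretching of the two forming bonds in the imaginary mode, C7-C6 makes up 78%. The path runs in one stage, and C7-C6 is further along than N2-C3 at the transition state. Charge moves between the two molecules as well: partner A has given up 0.23 e of charge at the transition state, and partner B has taken up 0.23 e of charge at the transition state.

Now turn to what the step costs. Unless something else is named, an energy here is a free energy (harmonic, 1 atm) at ωB97M-V/def2-TZVP on geometries from B3LYP-D3(BJ)/def2-SVP in the gas phase, and a barrier is counted from the separated molecules. Bringing the first molecule into shape takes 15.2 kcal/mol of electronic energy to distort partner A into its transition-state shape at B3LYP-D3(BJ)/def2-SVP in the gas phase. The second molecule asks for 8.9 kcal/mol of electronic energy to distort partner B into its transition-state shape at B3LYP-D3(BJ)/def2-SVP in the gas phase. Once the two meet, the calculation finds an electronic interaction energy of -19.0 kcal/mol between the two distorted partners at the transition state at B3LYP-D3(BJ)/def2-SVP in the gas phase. Its account of the climb then includes a barrier in electronic energy above the separated molecules at B3LYP-D3(BJ)/def2-SVP in the gas phase that comes to 5.2 kcal/mol. The medium is a further question: going from the gas phase to the SMD (solvation model based on density) continuum model of acetonitrile at B3LYP-D3(BJ)/def2-SVP, in electronic energy, lowers the barrier, counted from the separated molecules, by 1.3 kcal/mol. A second medium gives this: going from the gas phase to the SMD (solvation model based on density) continuum model of toluene at B3LYP-D3(BJ)/def2-SVP, in electronic energy, moves the barrier, counted from the separated molecules, by 0.6 kcal/mol, which counts as about the same. For the full step from the two molecules to the ring, the calculation has a reaction energy in free energy (harmonic, 1 atm) between the separate, relaxed molecules of the two sides at ωB97M-V/def2-TZVP//B3LYP-D3(BJ)/def2-SVP in the gas phase that comes to -43.9 kcal/mol.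

That leaves the question you asked at the start. Keeping the structures of the saddle point and of the minima on both sides as B3LYP-D3(BJ)/def2-SVP gave them, the barrier in free energy (harmonic, 1 atm) above the separated molecules in the gas phase is 18.9 kcal/mol at B3LYP-D3(BJ)/def2-SVP, 22.0 kcal/mol at M06-2X/6-31G(d), 25.7 kcal/mol at M06-2X/def2-TZVP, 22.9 kcal/mol at ωB97X-D/def2-SVP and 24.7 kcal/mol at ωB97M-V/def2-TZVP. The blind forecast of 18.0 kcal/mol for the barrier in free energy (harmonic, 1 atm) above the separated molecules at ωB97M-V/def2-TZVP//B3LYP-D3(BJ)/def2-SVP in the gas phase came out 6.7 kcal/mol too low.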